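`O=c1o[cH:6][cH:4][c:9](C(F)(F)F)[cH:3]1.CO[C:8]#[CH:7]>>CO[C:8]1=[CH:7][C@@H:6]2OC(=O)[C@H:3]1[C:9](C(F)(F)F)=[CH:4]2`

`O=c1o[cH:6][cH:4][c:9](C(F)(F)F)[cH:3]1.[CH:8]#[CH:7]>>O=C1O[C@@H:6]2[CH:4]=[C:9](C(F)(F)F)[C@H:3]1[CH:8]=[CH:7]2`

The two reactions shown share their class: either one, taken from left to right as drawn, is a Diels-Alder reaction of a 2-pyrone with an alkyne.

Both reactions have the same pyrone on the left-hand side, `O=c1[cH:3][c:9](C(F)(F)F)[cH:4][cH:6]o1`, a ring of six atoms that holds an ester group and carries a trifluoromethyl group. In this ring, the trifluoromethyl group stands on C9, between C3 and C4, and the ring oxygen is bonded to C6. Beside the pyrone stands an alkyne, `[CH:7]#[C:8]OC` in the methoxy member and `[CH:8]#[CH:7]` in the hydrogen member, with its two carbons labelled C8 and C7. The right-hand side of each reaction is one molecule, `CO[C:8]1=[CH:7][C@H:6]2[CH:4]=[C:9](C(F)(F)F)[C@@H:3]1C(=O)O2` in the methoxy member and `O=C1O[C@H:6]2[CH:7]=[CH:8][C@@H:3]1[C:9](C(F)(F)F)=[CH:4]2` in the hydrogen member. Two bonds form in both, C3-C8 and C6-C7, and no bond between two atoms is gone. C3-C9 and C4-C6, double in the drawn pyrone, each drops to a single bond. C9-C4 rises to a double bond. C8-C7 is triple on the left and double on the right. C3 and C6 are the bridgeheads of the product, linked through C9 and C4, through C8 and C7, and through the ester group. The one group that is changed is the substituent on C8: a methoxy group in the methoxy member, a hydrogen atom in the hydrogen member. On each side it sits directly on C8, an atom whose bonds change: at one end of the triple bond on the left, and on the right on the carbon that is bonded to C3 and double-bonded to C7.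

Right-hand side less left-hand side, taken between the separate, relaxed molecules of the two sides: that is either member's reaction energy; the four reaction energies are computed at B3LYP-D3(BJ)/def2-SVP for the gas phase; reactants and products keep the structures optimised at B3LYP-D3(BJ)/def2-SVP, where their harmonic frequencies are computed as well; reaction energies are ranked with their signs, the more negative being the lower, and not ranked at 1.0 kcal/mol or less apart; in the free energies the temperature is 298.15 K and each molecule is an ideal gas at 1 atm; a product that is one molecule has less free motion than the two reactants had, and only the free energy counts that loss of entropy.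

In electronic energy the methoxy member shows a reaction energy of -50.1 kcal/mol, the hydrogen member one of -40.4 kcal/mol; the two differ by 9.7 kcal/mol, with the methoxy member the lower.

The reaction energies in free energy are -31.4 kcal/mol (the methoxy member) and -24.0 kcal/mol (the hydrogen member); the methoxy member's reaction energy is the lower of the two, by 7.4 kcal/mol.

The difference, the hydrogen member's reaction energy less the methoxy member's, is what a formal exchange would cost or give: the hydrogen member's reaction forwards together with the methoxy member's backwards.

As the kind of energy changes, the methoxy member's reaction energy shifts by +18.7 kcal/mol, the hydrogen member's by +16.4 kcal/mol: the difference goes from +9.7 kcal/mol to +7.4 kcal/mol, a change of 2.3 kcal/mol.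

From 315 reactions of this class 533 pairs were formed and counted: a reaction energy shifts by 17.9 kcal/mol in the median, a difference by 0.6 kcal/mol (sizes only); eight in ten differences change by 1.9 kcal/mol at most; ranking is possible in electronic energy for 414 pairs: in free energy the ranking comes out the same in 359, opposite in 2, too close to call in 53; that count includes this pair.

On a further pair from this class, the difference in electronic energy serves as the estimate in free energy, to within 1.9 kcal/mol eight times out of ten; of the 414 ranked pairs the ranking survives in 359; the 0.6 kcal/mol of a difference compares with 17.9 kcal/mol for a reaction energy on its own: at least double; what is measured is the change of the kind of energy, not the error of the harmonic treatment.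

Held against that rule, this pair's difference changes by 2.3 kcal/mol, outside the rule's 1.9 kcal/mol; and the methoxy member keeps the lower reaction energy from electronic energy to free energy.

How often such an estimate holds was counted on some computed cases of the class; for further cases it may hold less often.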